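In `C[O:9][C:6](=[O:5])[C:4](N)=[C:7](N)N` the carbonyl carbon C6 carries the oxygen O5, the methoxy oxygen O9 and the alkene carbon C4. C4 bears an amino group and is drawn with a double bond to C7, which holds two further amino groups. The product `C[O:9][C:7](N)(N)[C:4](N)=[C:6]=[O:5]` has the methoxy group on C7. The change can be read off the two drawings. C7-O9 forms and C6-O9 breaks, so the methoxy group moves from one end of the three-carbon chain to the other end. C4-C7 drops to a single bond, and C6-C4 rises to a double bond. C6 is left with two double bonds, one to C4 and one to O5, while C7 becomes a saturated carbon with four single bonds. At the saddle point the reacting atoms O9, C6, C4 and C7 form a ring of four atoms. The saddle point and the minima on both sides of it were optimised at B3LYP-D3(BJ)/def2-SVP; every other level enters as a single point on those structures. How high is the barrier for this shift of the methoxy group, how does the product compare in energy with the reactant, and how does each answer move when the level is changed? On conventions, what follows is electronic energy at B3LYP-D3(BJ)/def2-SVP in the gas phase wherever nothing else is named, with each barrier counted from the minimum at the reactant end of the path. At the geometry's own level the calculation finds a barrier in electronic energy above the minimum at the reactant end of the path at B3LYP-D3(BJ)/def2-SVP in the gas phase that comes to 56.0 kcal/mol. The product end of the path is reached with a reaction energy of 49.3 kcal/mol in electronic energy between the minima at the two ends of the path at B3LYP-D3(BJ)/def2-SVP in the gas phase. The next level in line has the same name apart from the dispersion term, and it yields a barrier in electronic energy above the minimum at the reactant end of the path at B3LYP/def2-SVP//B3LYP-D3(BJ)/def2-SVP in the gas phase that comes to 56.7 kcal/mol. For this pair, in electronic energy in the gas phase, the change from B3LYP-D3(BJ)/def2-SVP to B3LYP/def2-SVP//B3LYP-D3(BJ)/def2-SVP moves the barrier, counted from the minimum at the reactant end of the path, by 0.8 kcal/mol, which counts as about the same. Its companion value is a reaction energy of 50.5 kcal/mol in electronic energy between the minima at the two ends of the path at B3LYP/def2-SVP//B3LYP-D3(BJ)/def2-SVP in the gas phase. The two remaining levels carry other names throughout. One of them returns a barrier in electronic energy above the minimum at the reactant end of the path at M06-2X/def2-TZVP//B3LYP-D3(BJ)/def2-SVP in the gas phase that comes to 58.0 kcal/mol. Set against the starting level, in electronic energy in the gas phase, the change from B3LYP-D3(BJ)/def2-SVP to M06-2X/def2-TZVP//B3LYP-D3(BJ)/def2-SVP raises the barrier, counted from the minimum at the reactant end of the path, by 2.1 kcal/mol. Between the two minima it has a reaction energy of 44.8 kcal/mol in electronic energy between the minima at the two ends of the path at M06-2X/def2-TZVP//B3LYP-D3(BJ)/def2-SVP in the gas phase. The other one comes out with a barrier in electronic energy above the minimum at the reactant end of the path at ωB97M-V/def2-TZVP//B3LYP-D3(BJ)/def2-SVP in the gas phase that comes to 54.5 kcal/mol. Alongside this barrier stands a reaction energy of 44.3 kcal/mol in electronic energy between the minima at the two ends of the path at ωB97M-V/def2-TZVP//B3LYP-D3(BJ)/def2-SVP in the gas phase. As for the barrier, in electronic energy in the gas phase, the change from B3LYP-D3(BJ)/def2-SVP to ωB97M-V/def2-TZVP//B3LYP-D3(BJ)/def2-SVP lowers the barrier, counted from the minimum at the reactant end of the path, by 1.4 kcal/mol.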